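Student: How far along its path does the saddle point of this azide step lie, and where does that stand among steps of its kind?

Tutor: Let us begin at the reactant end of the path, where the two molecules lie side by side and every bond is still as drawn on the left of this scheme: `C=C[N:5]=[N+:1]=[N-:6].C[C:7](C)=[CH:8]C=O>>C=C[N:5]1[N:1]=[N:6][C@H:8](C=O)[C:7]1(C)C`.

The step drawn here, read from left to right, is a 1,3-dipolar cycloaddition of an azide to an alkene.

Take the left-hand molecule, `C=C[N:5]=[N+:1]=[N-:6]`. It is a vinyl azide: a chain of three nitrogens, N5, N1 and N6, with a vinyl group on N5. A double bond joins N5 to N1, and another joins N1 to N6. As drawn, N1 carries a formal plus charge and N6 a formal minus charge. N6 is the open end of the chain and bears no substituent.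

Now the right-hand molecule, `C[C:7](C)=[CH:8]C=O`. Its carbon-carbon double bond is C7-C8. C7 carries two methyl groups and no hydrogen. C8 carries one hydrogen and an aldehyde group, whose carbonyl carbon is bonded directly to C8. The two alkene carbons therefore differ as drawn: C7 has two carbon substituents, and C8 has one carbon substituent and a hydrogen.

Read across to the product, `C=C[N:5]1[N:1]=[N:6][C@H:8](C=O)[C:7]1(C)C`. Two bonds form, N5-C7 and N6-C8. The nitrogen bearing the vinyl group thus joins the carbon bearing the two methyl groups, and the open end of the azide joins the carbon bearing the aldehyde group. No bond breaks outright. N5-N1 drops to a single bond, and C7-C8 drops to a single bond. N1-N6 is drawn as a double bond on both sides of the scheme, and the product is drawn with no formal charges.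

The product has a five-membered ring made of N5, N1, N6, C8 and C7. The substituents stay where they were: the vinyl group on N5, the two methyl groups on C7, the aldehyde group and the hydrogen on C8. C8 is a stereocentre in the product, drawn with one configuration.

At the saddle point the reacting atoms N5, N1, N6, C8 and C7 form a ring of five atoms. A path followed from that saddle point runs down to both ends.

At B3LYP-D3(BJ)/def2-SVP in the gas phase: electronic energies, counted from the complex of the two partners; a bond's progress is the share made of its change in Wiberg bond order between the path's two ends.

This step's barrier is 19.1 kcal/mol and its reaction energy -15.4 kcal/mol.

The saddle point has N5-C7 at 2.08 Å (bond order 0.35) and N6-C8 at 2.20 Å (bond order 0.33).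

At the saddle point the two forming bonds have come 36% of their way on the mean; its class, 434 steps computed alike, has a median of 35%, with eight of ten from 26% to 39%: this step lies inside that span.

These steps split at their median reaction energy, -21.0 kcal/mol: the more downhill half has its saddle points at a median of 34%, the other half at 37%: in this class the bonds have come less far at the saddle points of the more downhill steps; this step is of the less downhill half.

Its class beside two others computed alike, in the order of their median reaction energies; each gives that median and the median of how far the bonds have come at the saddle points: 258 steps of the kind a 1,3-dipolar cycloaddition of an azomethine ylide to an alkene: -43.0 kcal/mol, 27%; this step's own class, 434 steps: -21.0 kcal/mol, 35%; 71 steps of the kind a 1,3-dipolar cycloaddition of nitrous oxide to an alkene: +0.9 kcal/mol, 42%. At the more reliable ωB97M-V/def2-TZVP the median reaction energy for the 1,3-dipolar cycloaddition of nitrous oxide to an alkene would be about -5 kcal/mol in place of +0.9 kcal/mol, so over half of the steps counted for it are downhill, not uphill.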